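Notes to self on one swap at a nitrogen. Two amines, `C[NH:7]C` for the methyl member and `C[NH:7]O` for the hydroxy member, each meet `[H]/N=[CH:6]/C`. Both amines carry a methyl group and a hydrogen, H7, on N7. The third group on N7 is what varies: hydroxy in one member, methyl in the other. On the other partner, C6 carries H6, a methyl group and the double bond to the imine nitrogen. The products are `[H]/N=[C:6](/C)[N:7](C)O` or `[H]/N=[C:6](/C)[N:7](C)C`, each with `[H][H]`. Four bonds to track: N7-C6 forms, H7-H6 forms, C6-H6 breaks and N7-H7 breaks. The reacting atoms form a ring of four atoms at the transition state. So the varied group sits directly on an atom that gains one bond and loses another.

The forecaster reasoned that two things should set the barrier: how readily N7 donates into C6, and how readily N7 gives up H7 as a proton. The forecaster expected the methyl group to help N7 donate. The forecaster argued that the oxygen lone pairs beside N7 would matter more and would raise its nucleophilicity. The oxygen should also make the N7-H7 bond more acidic and should ease the release of H7 toward H6. The forecaster concluded that the hydroxy member would have the lower barrier.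

The level is ωB97M-V/def2-TZVP//B3LYP-D3(BJ)/def2-SVP in the gas phase and the energies are given in electronic energy, unless something else is named; a barrier is counted from the complex of the two partners. The blind forecast that the hydroxy member would have the lower barrier does not hold: the barrier in electronic energy above the complex of the two partners at ωB97M-V/def2-TZVP//B3LYP-D3(BJ)/def2-SVP in the gas phase for the hydroxy member, 80.6 kcal/mol, is higher than that for the methyl member, 73.6 kcal/mol. Concerning the margin, the blind forecast of 2.0 kcal/mol for the gap by which the hydroxy member would lie below the other, both barriers taken in electronic energy above the complex of the two partners at ωB97M-V/def2-TZVP//B3LYP-D3(BJ)/def2-SVP in the gas phase, came out 9.0 kcal/mol too large. Counted directly between the members, the barrier in electronic energy above the complex of the two partners at ωB97M-V/def2-TZVP//B3LYP-D3(BJ)/def2-SVP in the gas phase of the hydroxy member lies 7.0 kcal/mol above that of the methyl member.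

What does the swap do at the transition state? Take the bonds one at a time. The charges are IAO charges and the bond orders are of Wiberg's kind, in the IAO basis, at B3LYP-D3(BJ)/def2-SVP. The transition state is central in both members.

Which bonds does the group on N7 touch? N7-C6 and N7-H7 both end on that atom, so that pair comes up for comparison. At the transition state of the hydroxy member, N7-H7 is less advanced than N7-C6, and at the transition state of the methyl member, N7-C6 is further along than N7-H7.

Then C6-H6, the bond on the carbon end: how does it stand against each bond on N7? At the transition state of the hydroxy member, N7-H7 is less advanced than C6-H6, and C6-H6 is further along than N7-H7 at the transition state of the methyl member. At the transition state of the hydroxy member, N7-C6 and C6-H6 are about equally far along, and N7-C6 and C6-H6 are about equally far along at the transition state of the methyl member.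

H7-H6 joins the two hydrogens, and it gets set against the two bonds at C6. N7-C6 is further along than H7-H6 at the transition state of the hydroxy member, and C6-H6 is further along than H7-H6 at the transition state of the hydroxy member. N7-C6 is further along than H7-H6 at the transition state of the methyl member, and at the transition state of the methyl member, C6-H6 is further along than H7-H6.

Distances and charges come next. The two members are about the same in the H7-H6 distance, the N7-C6 distance, the C6-H6 distance, the N7-H7 distance, the charge on C6 and the charge on H7, all at the transition state. That leaves N7 and H6. The charge on N7 at the transition state of the methyl member, -0.14 e, is more negative than that at the transition state of the hydroxy member, 0.02 e. The charge on H6 at the transition state of the methyl member, -0.39 e, is more negative than that at the transition state of the hydroxy member, -0.36 e.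

Where does each path end? The reaction energy in electronic energy between the minima at the two ends of the path at ωB97M-V/def2-TZVP//B3LYP-D3(BJ)/def2-SVP in the gas phase for the hydroxy member, 14.1 kcal/mol, is higher than that for the methyl member, 5.7 kcal/mol.

Two further barriers go in these notes. The calculation has a 78.8 kcal/mol barrier in electronic energy above the complex of the two partners at B3LYP-D3(BJ)/def2-SVP in the gas phase for the hydroxy member. Beside it stands a 70.7 kcal/mol barrier in electronic energy above the complex of the two partners at B3LYP-D3(BJ)/def2-SVP in the gas phase for the methyl member.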